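`CC(C)/[CH:4]=[S+:1]/[O-:6].O=[N+]([O-])c1cccc([C:9]#[CH:8])c1`

C4-C8 and O6-C9 are the two bonds I have to make in `CC(C)/[CH:4]=[S+:1]/[O-:6].O=[N+]([O-])c1cccc([C:9]#[CH:8])c1>>CC(C)[C@H:4]1[S:1][O:6][C:9](c2cccc([N+](=O)[O-])c2)=[CH:8]1`. No bond breaks as drawn. C4-S1 drops to a single bond. C8-C9 goes from triple to double. Now I check the ends. C4 carries the isopropyl group and a hydrogen. S1 is bonded to C4 and O6. C9 carries the nitrophenyl ring, and C8 is the terminal alkyne carbon with its hydrogen. So the new ring in the product holds C4, S1, O6, C9 and C8, five atoms.

As drawn, from left to right, this step is a 1,3-dipolar cycloaddition of a sulfine (a thiocarbonyl oxide) to an alkyne.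

I take the structures as given. The saddle point and the minima on both sides were optimised at B3LYP-D3(BJ)/def2-SVP in the gas phase. Every other level here is a single point on those structures. At the saddle point the reacting atoms form a ring of five atoms. I have three questions. How high is the barrier at the geometry's own level? What does each other level give? How far is each of those figures from the first one?

What follows is electronic energy at B3LYP-D3(BJ)/def2-SVP in the gas phase wherever nothing else is named, with each barrier counted from the separated molecules. The calculation gives a 9.1 kcal/mol barrier in electronic energy above the separated molecules at B3LYP-D3(BJ)/def2-SVP in the gas phase. I stay with that basis set and take the functionals in turn. Next stands a 16.9 kcal/mol barrier in electronic energy above the separated molecules at B3LYP/def2-SVP//B3LYP-D3(BJ)/def2-SVP in the gas phase. Then I read a 14.8 kcal/mol barrier in electronic energy above the separated molecules at ωB97X-D/def2-SVP//B3LYP-D3(BJ)/def2-SVP in the gas phase. Now the other basis set. There I find a 9.1 kcal/mol barrier in electronic energy above the separated molecules at B3LYP-D3(BJ)/6-31G(d)//B3LYP-D3(BJ)/def2-SVP in the gas phase. The last level brings a 14.0 kcal/mol barrier in electronic energy above the separated molecules at M06-2X/6-31G(d)//B3LYP-D3(BJ)/def2-SVP in the gas phase.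

Now the two ends of the path. What lies between the separated molecules and the product? I keep the order of levels. I begin with a reaction energy of -68.1 kcal/mol in electronic energy between the separate, relaxed molecules of the two sides at B3LYP-D3(BJ)/def2-SVP in the gas phase. Then comes a reaction energy of -59.7 kcal/mol in electronic energy between the separate, relaxed molecules of the two sides at B3LYP/def2-SVP//B3LYP-D3(BJ)/def2-SVP in the gas phase. Next stands a reaction energy of -72.0 kcal/mol in electronic energy between the separate, relaxed molecules of the two sides at ωB97X-D/def2-SVP//B3LYP-D3(BJ)/def2-SVP in the gas phase. The other basis set brings a reaction energy of -65.8 kcal/mol in electronic energy between the separate, relaxed molecules of the two sides at B3LYP-D3(BJ)/6-31G(d)//B3LYP-D3(BJ)/def2-SVP in the gas phase. I close this round with a reaction energy of -71.1 kcal/mol in electronic energy between the separate, relaxed molecules of the two sides at M06-2X/6-31G(d)//B3LYP-D3(BJ)/def2-SVP in the gas phase.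

That leaves my third question. I hold the geometry's own level fixed and go through the barriers in the order I used. Set against B3LYP-D3(BJ)/def2-SVP, B3LYP/def2-SVP//B3LYP-D3(BJ)/def2-SVP raises the barrier, counted from the separated molecules, by 7.8 kcal/mol, both in electronic energy in the gas phase. I take the next level on that basis set. Set against B3LYP-D3(BJ)/def2-SVP, ωB97X-D/def2-SVP//B3LYP-D3(BJ)/def2-SVP raises the barrier, counted from the separated molecules, by 5.8 kcal/mol, both in electronic energy in the gas phase. Then I turn to the other basis set. Set against B3LYP-D3(BJ)/def2-SVP, B3LYP-D3(BJ)/6-31G(d)//B3LYP-D3(BJ)/def2-SVP moves the barrier, counted from the separated molecules, by 0.0 kcal/mol, which counts as about the same, both in electronic energy in the gas phase. One level remains. Set against B3LYP-D3(BJ)/def2-SVP, M06-2X/6-31G(d)//B3LYP-D3(BJ)/def2-SVP raises the barrier, counted from the separated molecules, by 4.9 kcal/mol, both in electronic energy in the gas phase. Outside that comparison, ωB97M-V/def2-TZVP, which benchmarks usually find more accurate, gives this step a barrier of 20.3 kcal/mol and a reaction energy of -54.9 kcal/mol on the same geometries.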